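Notes on this step, for later use. The forecaster had the structures, the bonds that change, the level, the medium and the question asked. It had no number from the calculation: no energy, no length, no bond order, no charge.

Here is the step as drawn: `CC(=O)N1[CH2:8][CH:4]=[C:6](c2ccccn2)[CH2:1]1>>CC(=O)n1[cH:8][cH:4][c:6](-c2ccccn2)[cH:1]1.[H][H]`.

As drawn, from left to right, this step is a loss of dihydrogen from a five-membered ring (a 1,4-elimination across the ring).

Reading the drawing comes next. The ring holds the nitrogen and four carbons. The nitrogen carries the acetyl group and is bonded to C8 and C1. C8 is bonded to C4, C1 is bonded to C6, and C4 and C6 share the double bond of the reactant. C6 also carries the pyridyl group. H8 stands on C8 and H1 stands on C1. H8-C8 breaks, C1-H1 breaks, and H8-H1 forms. The two hydrogens leave as one molecule of dihydrogen.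

The forecaster reasoned that two strong bonds to hydrogen must break while the two hydrogens are pushed close together across the ring. It concluded that this cost would fix the height of the barrier. The forecaster thought the pyridyl group should help a little by extending conjugation. The forecaster guessed one value for the barrier. The forecaster argued that H8-C8 and C1-H1 should stretch to the same degree by symmetry (a mistaken premise, as the pyridyl group on C6 makes the two sides of the ring inequivalent), and it guessed one length for both. The forecaster judged that bond breaking and bond forming would be comparably advanced, and it concluded that the transition state would be central.

Now the height of the step. Unless something else is named, an energy here is a free energy (low modes after Grimme, 1 M) at ωB97M-V/def2-TZVP on geometries from B3LYP-D3(BJ)/def2-SVP in the gas phase and a barrier is counted from the reactant at its lowest located minimum. One set of structures, the saddle point and the minima on both sides as optimised at B3LYP-D3(BJ)/def2-SVP, gives a barrier in free energy (low modes after Grimme, 1 M) above the reactant at its lowest located minimum in the gas phase of 53.3 kcal/mol at B3LYP-D3(BJ)/def2-SVP, 54.1 kcal/mol at B3LYP-D3(BJ)/def2-TZVP, 58.6 kcal/mol at M06-2X/6-31G(d), 58.1 kcal/mol at ωB97X-D/6-311+G(d,p) and 56.0 kcal/mol at ωB97M-V/def2-TZVP. The blind forecast of 46.0 kcal/mol for the barrier in free energy (low modes after Grimme, 1 M) above the reactant at its lowest located minimum at ωB97M-V/def2-TZVP//B3LYP-D3(BJ)/def2-SVP in the gas phase proved 10.0 kcal/mol too low.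

For the balance between the two sides, the calculation has a 4.5 kcal/mol reaction energy at ωB97M-V/def2-TZVP//B3LYP-D3(BJ)/def2-SVP in the gas phase, in free energy (low modes after Grimme, 1 M), between the separate, relaxed molecules of the two sides.

Two changes of medium belong here. The barrier, counted from the reactant at its lowest located minimum, rises by 1.1 kcal/mol on the way from the gas phase into a conductor-like polarizable continuum model of acetonitrile, at B3LYP-D3(BJ)/def2-SVP, in electronic energy. The barrier, counted from the reactant at its lowest located minimum, moves by 0.6 kcal/mol on the way from the gas phase into the SMD (solvation model based on density) continuum model of toluene, at B3LYP-D3(BJ)/def2-SVP, in electronic energy: the two values count as about the same.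

Back to the structures, starting with the bond on C8. The optimised structures have an H8-C8 distance of 1.11 Å at the reactant end of the path and an H8-C8 distance of 1.52 Å at the transition state. The forecast of 1.45 Å for H8-C8 proved 0.07 Å too short, which counts as a hit.

The other side of the ring is the bond on C1, with a C1-H1 distance of 1.10 Å at the reactant end of the path and a C1-H1 distance of 1.50 Å at the transition state. The forecast of 1.45 Å for C1-H1 proved 0.05 Å too short, which counts as a hit.

Then the contact between the two hydrogens: the saddle point has an H8-H1 distance of 1.09 Å, and the product end of the path has an H8-H1 distance of 0.76 Å at the product end of the path.

By bond order is meant the Wiberg bond order in the IAO basis, by charge the IAO charge, at B3LYP-D3(BJ)/def2-SVP. One leaving hydrogen carries a charge of 0.14 e on H8 at the reactant end of the path and a charge of 0.00 e on H8 at the transition state. The other carries a charge of 0.14 e on H1 at the reactant end of the path and a charge of 0.00 e on H1 at the transition state. The carbon that holds H8 has a charge of -0.13 e on C8 at the reactant end of the path and a charge of -0.07 e on C8 at the transition state. The carbon that holds H1 has a charge of -0.14 e on C1 at the reactant end of the path and a charge of -0.08 e on C1 at the transition state.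

Now the shape of the path. The path has a single stage, and along the path H8-C8 and C1-H1 change together.

The saddle point itself carries H8-C8 with a bond order of 0.46 at the transition state, C1-H1 with a bond order of 0.48 and H8-H1 with a bond order of 0.41. Inside the ring it carries C8-C4 with a bond order of 1.25, C6-C1 with a bond order of 1.20 and C4-C6 with a bond order of 1.55.

Last question: how far has each bond come? H8-C8 stands at 50% of its change in bond order, C1-H1 stands at 48% of its change in bond order, and H8-H1 stands at 41% of its change in bond order. On average the three forming and breaking bonds stand at 46% of their change in bond order. The blind forecast that the transition state would be central holds: the transition state is central.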